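Begin with the groups on the reacting atoms, which you can read straight off this drawing: `C[c:11]1[n:1][n:2][cH:9][n:7][n:3]1.CN(C)C(=O)[C:8]#[CH:6]>>CN(C)C(=O)[C:8]1=[CH:6][C@H:9]2[N:2]=[N:1][C@:11]1(C)[N:3]=[N:7]2`. The step drawn here, read from left to right, is a Diels-Alder reaction of an azine with an alkyne. What sits at the four carbons that react? On the left, the six-membered ring holds four nitrogens and two carbons: C11 carries a methyl group and C9 carries a hydrogen. C11 is bonded to N1 and N3, C9 is bonded to N2 and N7, and the bonds N1-N2 and N3-N7 complete the ring. Its partner is a terminal alkyne with the triple bond C8-C6: C8 carries the dimethylamide group and C6 carries a hydrogen. What do you find on the right? You find one bicyclic molecule with C9 and C11 as its bridgeheads, linked by three bridges of two atoms each: N1-N2, N3-N7 and C6-C8. Which bonds are new? There are two: C11-C8 forms and C9-C6 forms. Is any bond gone? As drawn, none is. C11-N3, C11-N1, N7-C9 and N2-C9 each drops to a single bond, while N1-N2 and N3-N7 each rises to a double bond. On the right, C8-C6 is a double bond. By reaction energy is meant the difference between the separate, relaxed molecules of the two sides; the energies are electronic, in the gas phase; the two levels differ in how the energy is computed, not in the structures: the geometries are those of B3LYP-D3(BJ)/def2-SVP. This step's reaction energy is -31.9 kcal/mol at B3LYP/def2-SVP and -41.5 kcal/mol at B3LYP-D3(BJ)/def2-SVP: a shift of -9.6 kcal/mol. Over 182 counted steps of this class, shifts run from -11.0 kcal/mol to -6.9 kcal/mol in eight cases of ten, with a median of -8.8 kcal/mol; among those counted, this step lies inside that span. Given a further step of the class, the estimate of the reaction energy at B3LYP-D3(BJ)/def2-SVP is the value at B3LYP/def2-SVP less 8.8 kcal/mol, give or take 2.2 kcal/mol, that span's farthest reach from its median; such a margin covers the move from one level to the other and says nothing of the error left at the second. For this step the rule yields -31.9 kcal/mol less 8.8 kcal/mol, that is -40.7 kcal/mol, where B3LYP-D3(BJ)/def2-SVP gives -41.5 kcal/mol; the two values lie 0.8 kcal/mol apart, inside the margin; without the median shift the two values lie 9.6 kcal/mol apart.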